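Let us read the groups off the drawing of `C/[CH:4]=[C:9](\C)[O:2][C:7]#[N:8]`. C4 and C9 share a double bond. C4 carries a methyl group and a hydrogen; C9 carries a methyl group and O2. O2 in turn holds the cyanate carbon C7, and C7 is triply bonded to N8, which sits at the open tip of the chain. In the product `C[CH:4]([N+:8]#[C-:7])[C:9](C)=[O:2]`, N8 is bonded to C4, C7 has become the terminal carbon with a formal negative charge, N8 has a formal positive charge, and O2 belongs to a ketone.

So the bookkeeping is short. C4-N8 forms. O2-C7 breaks. C9-O2 rises to a double bond, and C9-C4 drops to a single bond. The atoms C4, C9, O2, C7 and N8 make up a ring of five at the saddle point, and the cyano unit inside that ring is drawn linear in the reactant.

What do we want to know? How close is N8 to C4 at the saddle point, and how long is the bond from O2 to C7 there? The calculation gives 1.90 Å for C4-N8 and 1.43 Å for O2-C7 at the transition state.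

Distances alone do not tell us how much bonding each contact holds, and for that we need a convention: charges are IAO charges and bond orders are Wiberg bond orders in the IAO basis, at B3LYP-D3(BJ)/def2-SVP on the data set's geometries. Which of the two bonds has changed further in this one picture? The calculation finds that at the transition state, O2-C7 is less advanced than C4-N8. In shares: C4-N8 has made 53% of its change in bond order at the transition state, and O2-C7 has made 17% of its change in bond order. And the two bonds of the enol backbone? The calculation gives a C9-O2 bond order of 1.24 and a C9-C4 bond order of 1.35.

Where does the saddle point stand between the two sides as a whole? By the same count, on average the two forming and breaking bonds stand at 35% of their change in bond order, and the transition state is early.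

Now we can ask about heights, and we fix the convention once: what follows is electronic energy at B3LYP-D3/TZVP in the gas phase wherever nothing else is named, with each barrier counted from the reactant as the data set optimised it on its own. The RGD1 data set reports no path followed from this saddle point at a DFT level; it assigned the saddle point to this reaction with a trained classifier; the energies, at B3LYP-D3/TZVP, are the set's own, and the bond orders and charges are ours, at B3LYP-D3(BJ)/def2-SVP on the set's geometries.

How high is the climb for bending the cyanate into this ring of five? The calculation gives a 63.2 kcal/mol barrier in electronic energy at B3LYP-D3/TZVP in the gas phase (above the reactant as the data set optimised it on its own). How do cyanate and isocyano ketone compare? The calculation gives a reaction energy in electronic energy at B3LYP-D3/TZVP in the gas phase (between the molecules of the two sides, each as the data set optimised it on its own) that comes to -7.1 kcal/mol. For the way back, the calculation gives a reverse barrier in electronic energy at B3LYP-D3/TZVP in the gas phase (above the product as the data set optimised it on its own) that comes to 70.3 kcal/mol.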